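The same two molecules, `C/[N+:8]([CH2-:4])=[CH:2]/c1ccccc1` and `C[C:5]#[CH:9]`, can join in two ways, and what differs between the paths is which end of one meets which end of the other. In the nitrogen-bearing molecule, N8 carries a methyl group and stands between the methylene end C4 and C2, the carbon that bears the phenyl ring. A double bond is drawn from N8 to C2, with a positive formal charge on N8 and a negative formal charge on C4. In the alkyne, C5 bears a methyl group and C9 a hydrogen, and a triple bond joins the two. Each end of the unit C2, N8, C4 must find one carbon of the alkyne, and two pairings exist.

On the substituted carbon at unsubstituted carbon path, `C/[N+:8]([CH2-:4])=[CH:2]/c1ccccc1.C[C:5]#[CH:9]>>C[N:8]1[CH2:4][C:5](C)=[CH:9][C@H:2]1c1ccccc1`, C2-C9 and C4-C5 are the new bonds. The ring of the product `C[C:5]1=[CH:9][C@@H:2](c2ccccc2)[N:8](C)[CH2:4]1` has five members, N8, C4, C5, C9 and C2, with the methyl-bearing C5 joined to C4 and the hydrogen-bearing C9 joined to the phenyl-bearing C2. On the substituted carbon at substituted carbon path, `C/[N+:8]([CH2-:4])=[CH:2]/c1ccccc1.C[C:5]#[CH:9]>>C[N:8]1[CH2:4][CH:9]=[C:5](C)[C@H:2]1c1ccccc1`, the pairing is crossed: C2-C5 and C4-C9 are the new bonds, and the five-membered ring of `C[C:5]1=[CH:9][CH2:4][N:8](C)[C@@H:2]1c1ccccc1` has C5 and its methyl group directly joined to C2 and its phenyl ring. On both paths two bonds form, C2-N8 drops to a single bond, and the triple bond between C5 and C9 ends as a double bond.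

How far have the new bonds come at each transition state? How high is each barrier, and can the two paths be told apart? Where do the two transition states differ?

At each transition state the reacting atoms form a ring of five atoms. For all that is said below on bonds and atoms, charges are IAO charges and bond orders are Wiberg bond orders in the IAO basis, at B3LYP-D3(BJ)/def2-SVP. Start with the pair C2-C9 and C4-C5: C2-C9 has covered 21% of the way to its product bond order at the transition state of the substituted carbon at unsubstituted carbon path, and C4-C5 has covered 23% of the way to its product bond order. Which of the two has come further? At the transition state of the substituted carbon at unsubstituted carbon path, C4-C5 and C2-C9 are about equally far along. The crossed pairing has its own two new bonds: C2-C5 has covered 17% of the way to its product bond order at the transition state of the substituted carbon at substituted carbon path, and C4-C9 has covered 26% of the way to its product bond order. As for the position along each reaction coordinate, the transition state is early in both paths.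

Now the energies. What follows is electronic energy at ωB97M-V/def2-TZVP on geometries from B3LYP-D3(BJ)/def2-SVP in the gas phase, with each barrier counted from the separated molecules, wherever nothing else is named. How high is each barrier? The barrier in electronic energy above the separated molecules at ωB97M-V/def2-TZVP//B3LYP-D3(BJ)/def2-SVP in the gas phase on the substituted carbon at unsubstituted carbon path, 3.8 kcal/mol, and that on the substituted carbon at substituted carbon path, 3.8 kcal/mol, are about the same. Expressed as a gap, the barrier in electronic energy above the separated molecules at ωB97M-V/def2-TZVP//B3LYP-D3(BJ)/def2-SVP in the gas phase of the substituted carbon at substituted carbon path and that of the substituted carbon at unsubstituted carbon path lie 0.0 kcal/mol apart, which counts as about the same. On the fork itself, the substituted carbon at substituted carbon path and the substituted carbon at unsubstituted carbon path lie too close to name a winner.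

The two products are isomers, and they differ in where the methyl group stands relative to the phenyl-bearing carbon. For these two rings, the reaction energy in electronic energy between the separate, relaxed molecules of the two sides at ωB97M-V/def2-TZVP//B3LYP-D3(BJ)/def2-SVP in the gas phase on the substituted carbon at unsubstituted carbon path, -84.4 kcal/mol, and that on the substituted carbon at substituted carbon path, -85.3 kcal/mol, are about the same.

Where, then, do the transition states differ? Charges on the reacting atoms come next. The phenyl-bearing carbon offers one comparison: the charge on C2 at the transition state of the substituted carbon at unsubstituted carbon path, -0.13 e, and that at the transition state of the substituted carbon at substituted carbon path, -0.14 e, are about the same. The methylene end offers another: the charge on C4 at the transition state of the substituted carbon at unsubstituted carbon path, -0.28 e, is more negative than that at the transition state of the substituted carbon at substituted carbon path, -0.25 e. The alkyne carbons swap partners between the paths, and each can be read in turn. The pairing of C2 with C9 has -0.26 e on C9 at the transition state of the substituted carbon at unsubstituted carbon path and -0.06 e on C5. In the crossed pairing, the same two carbons carry -0.27 e on C9 at the transition state of the substituted carbon at substituted carbon path and -0.05 e on C5.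

Finally, the energies from the optimisation of the geometries give a second comparison: the barrier in electronic energy above the separated molecules at B3LYP-D3(BJ)/def2-SVP in the gas phase on the substituted carbon at unsubstituted carbon path, 2.2 kcal/mol, is higher than that on the substituted carbon at substituted carbon path, 1.1 kcal/mol.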